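`N#Cc1cccc(-c2ccccc2[C:9]2=[CH:3][C:1](=[O:8])[C:7](=[O:2])[O:4]2)c1`

The reactant holds a five-membered ring of C9, C3, C1, C7 and O4. C9 carries the biaryl group, with the cyano group on the far ring, and is drawn double to C3, which bears the one ring hydrogen. C1 is a ketone carbon with O8. Next to it stands C7, a second carbonyl carbon with O2, joined to the ring oxygen O4 as in an ester. C7 thus sits between C1 and O4.

What happens to this ring? The reaction as drawn is `N#Cc1cccc(-c2ccccc2[C:9]2=[CH:3][C:1](=[O:8])[C:7](=[O:2])[O:4]2)c1>>N#Cc1cccc(-c2ccccc2[C:9]([CH:3]=[C:1]=[O:8])=[O:4])c1.[C-:7]#[O+:2]`. The step drawn here, read from left to right, is a loss of carbon monoxide from a furan-2,3-dione to an alpha-oxoketene.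

Which bonds change? The ring opens at O4-C7 and C7-C1, the two bonds that break, and C7 leaves with O2 as carbon monoxide, with C7-O2 rising to a triple bond. In the chain that remains, O4-C9 rises to a double bond, C1-C3 rises to a double bond and C3-C9 drops to a single bond. C9 ends as an aryl ketone carbon, and C1 as the central carbon of the ketene.

What would one expect from these structures? The forecaster reasoned that a bond between two carbonyl carbons should be weak, and it expected the barrier to reflect that. The forecaster argued that two sigma bonds would be lost against one strong triple bond and the ketene pi bonds, so the reaction should cost some electronic energy.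

How high is the barrier? The level is ωB97M-V/def2-TZVP//B3LYP-D3(BJ)/def2-SVP in the gas phase and the energies are given in electronic energy, unless something else is named; a barrier is counted from the reactant at its lowest located minimum. The calculation gives a 27.9 kcal/mol barrier in electronic energy above the reactant at its lowest located minimum at ωB97M-V/def2-TZVP//B3LYP-D3(BJ)/def2-SVP in the gas phase. The blind forecast of 32.0 kcal/mol for the barrier in electronic energy above the reactant at its lowest located minimum at ωB97M-V/def2-TZVP//B3LYP-D3(BJ)/def2-SVP in the gas phase was 4.1 kcal/mol too high.

Where else can the count begin? The path has a minimum of its own at the reactant end. Counted from there, the climb comes out as a 27.2 kcal/mol barrier in electronic energy above the minimum at the reactant end of the path at ωB97M-V/def2-TZVP//B3LYP-D3(BJ)/def2-SVP in the gas phase.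

What do other levels make of the same geometries? The barrier in electronic energy above the reactant at its lowest located minimum in the gas phase, always with the saddle point and the minima on both sides as optimised at B3LYP-D3(BJ)/def2-SVP, comes to 28.6 kcal/mol at B3LYP-D3(BJ)/def2-SVP, 28.5 kcal/mol at M06-2X/6-311+G(d,p), 31.2 kcal/mol at M06-2X/6-31G(d), 35.0 kcal/mol at PBE0-D3(BJ)/def2-SVP and 27.9 kcal/mol at ωB97M-V/def2-TZVP. Each of them can be set against the level that made the geometries. Going from B3LYP-D3(BJ)/def2-SVP to M06-2X/6-31G(d)//B3LYP-D3(BJ)/def2-SVP, in electronic energy in the gas phase, raises the barrier, counted from the reactant at its lowest located minimum, by 2.6 kcal/mol, and going from B3LYP-D3(BJ)/def2-SVP to PBE0-D3(BJ)/def2-SVP//B3LYP-D3(BJ)/def2-SVP, in electronic energy in the gas phase, raises the barrier, counted from the reactant at its lowest located minimum, by 6.4 kcal/mol. Going from B3LYP-D3(BJ)/def2-SVP to M06-2X/6-311+G(d,p)//B3LYP-D3(BJ)/def2-SVP, in electronic energy in the gas phase, moves the barrier, counted from the reactant at its lowest located minimum, by 0.1 kcal/mol, which counts as about the same.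

Where does the step lead? The path closes with an 11.2 kcal/mol reaction energy in electronic energy between the minima at the two ends of the path at ωB97M-V/def2-TZVP//B3LYP-D3(BJ)/def2-SVP in the gas phase. Its counterpart is a 17.6 kcal/mol reaction energy in electronic energy between the minima at the two ends of the path at B3LYP-D3(BJ)/def2-SVP in the gas phase. The two sides stand at a 13.2 kcal/mol reaction energy in electronic energy between the separate, relaxed molecules of the two sides at ωB97M-V/def2-TZVP//B3LYP-D3(BJ)/def2-SVP in the gas phase. The blind forecast of 6.0 kcal/mol for the reaction energy in electronic energy between the separate, relaxed molecules of the two sides at ωB97M-V/def2-TZVP//B3LYP-D3(BJ)/def2-SVP in the gas phase was 7.2 kcal/mol too low.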